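`C[N+:1]([C-:9](c1ccccc1F)[CH:3]=[CH2:8])=[CH2:7]`

Which bonds have to be made and broken, you ask, between C7 and C8 and along the atoms that link them? Read them off the reaction as drawn: `C[N+:1]([C-:9](c1ccccc1F)[CH:3]=[CH2:8])=[CH2:7]>>C[N:1]1[C:9](c2ccccc2F)=[CH:3][CH2:8][CH2:7]1`. As drawn, from left to right, this step is a 1,5-electrocyclisation of a C-vinyl azomethine ylide.

What is the reactant? Follow the open line of five atoms with me: C7, N1, C9, C3, C8. You are looking at a molecule with no net charge that carries two formal charges, plus on N1 and minus on C9. N1 bears a methyl group, a single bond to C9 and a double bond to C7, and C7 is a methylene end. C9 bears a fluorophenyl ring, with the fluorine on the ring carbon next to the point of attachment, and it is bonded to C3. C3 carries one hydrogen and a double bond to C8, the other methylene end. The methyl group and the fluorophenyl ring therefore stand on the inner atoms N1 and C9, and the two ends of the line carry no substituent.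

What must you make? C7-C8 forms, and it is the one new bond. What must you break? No bond breaks outright, but three change their order. N1-C7 drops to a single bond. C3-C8 drops to a single bond. C9-C3 rises to a double bond. Does a hydrogen move? None does.

The product, `C[N:1]1[CH2:7][CH2:8][CH:3]=[C:9]1c1ccccc1F`, has a new five-membered ring with one nitrogen. N1 is now a neutral ring nitrogen that keeps its methyl group, C9 keeps the fluorophenyl ring and carries the ring double bond to C3, and both formal charges are gone.

Barriers from the reactant at its lowest located minimum, in electronic energy, in the gas phase, on geometries optimised at B3LYP-D3(BJ)/def2-SVP. -1.9 kcal/mol: by so much this step's barrier moves from M06-2X/def2-TZVP, 12.5 kcal/mol, to ωB97M-V/def2-TZVP, 10.6 kcal/mol. Its class, 93 steps computed alike, has a median of -1.6 kcal/mol for that change, with eight of ten from -2.4 kcal/mol to -1.4 kcal/mol: this step lies inside that span. Add the class's median to a barrier at M06-2X/def2-TZVP: in eight of ten or more of these steps the sum lay within 0.8 kcal/mol of the barrier at ωB97M-V/def2-TZVP; on a next step of the class allow for as much. This step's own sum, 10.9 kcal/mol, misses its barrier at ωB97M-V/def2-TZVP by 0.3 kcal/mol: within the allowance; without the median added the miss is 1.9 kcal/mol; this step is itself among the 93 steps counted.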